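How high is the barrier when the ring nitrogen of this substrate attacks the chloroacetamide, and how long are the two changing bonds at the saddle point?

Let us begin with what the forecaster had: the structures and the bonds that change, and no number from the calculation. Here is the reaction: `n1cc(CN(C2N(C[N:3](CC=2[N+](=O)[O-])CC(=O)OCC)C)CC)ccc1Cl.N(C(=O)[CH2:1][Cl:4])C>>CCOC(=O)C[N@@+:3]1([CH2:1]C(=O)NC)CC([N+](=O)[O-])=C(N(CC)Cc2ccc(Cl)nc2)N(C)C1.[Cl-:4]`. What happens here is a substitution of halide by a tertiary amine. N3 is the ring nitrogen that bears the ester-carrying methylene group. C1 of the chloroacetamide carries Cl4 and stands next to the amide carbonyl. Between the two sides N3-C1 forms and C1-Cl4 breaks. In the products N3 carries a positive charge, and a chloride ion stands beside the cation.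

The forecaster reasoned that two neutral partners giving a cation and an anion should pay for that separation of charge. The forecaster thought the carbonyl next to C1 would activate that carbon. It also expected the amide hydrogen to turn toward the departing chloride and help it leave. The polarisable substrate was thought to stabilise the separating charges. The forecaster judged N3 a poor nucleophile because of its ester-bearing methylene and its aminal arrangement. It also expected the binding between the partners to be partly given up at the transition state. The forecaster reasoned from this balance to a single figure for the barrier.

For the geometry, the forecaster pictured a late transition state. It expected C1-Cl4 to be stretched beyond its normal length. It expected N3-C1 to be longer than a finished ammonium bond but short for a forming one.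

Now to the calculation. Both energies and geometries are those of OrbMol v2, a neural network potential. The scale is gas-phase electronic energy, from the complex of both partners, where nothing else is named.

How high is it, then? The computation yields a 35.4 kcal/mol barrier. The blind guess of 26.0 kcal/mol for the barrier proved 9.4 kcal/mol too low. A single initial conformer lies behind the barrier.

Next, the saddle point itself. The optimised structure shows N3-C1-Cl4 at 169° in the transition structure. GFN2-xTB gave both the charges and the Wiberg bond orders. This structure carries an N3-C1 bond order of 0.39 in the transition state beside a C1-Cl4 bond order of 0.46. The substrate has given up charge at the saddle point, and the chloroacetamide has taken up charge at the transition state.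

Now the lengths, with the new bond taken up here. The product side has N3-C1 measuring 1.51 Å in the path's last minimum. The saddle point has N3-C1 of length 1.96 Å in the transition state. The guess of 1.97 Å for N3-C1 turned out 0.01 Å too long.

That leaves the breaking bond. The reactant side has a C1-Cl4 distance of 1.79 Å at the path's reactant end. The saddle point has C1-Cl4 at 2.40 Å at the saddle point. The guess of 2.40 Å for C1-Cl4 was right to the printed digit. The potential was fitted to ωB97M-V/def2-TZVPD.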